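The structures as drawn put a carbonyl group and an aryl group on one four-membered ring: `N#Cc1ccc([C@@H:1]2[CH2:7][C:6](=O)[CH2:5]2)cc1>>N#Cc1ccc([CH:1]=[CH2:5])cc1.O=[C:6]=[CH2:7]`. As drawn, from left to right, this step is a [2+2] cycloreversion of a cyclobutanone to a ketene and an alkene. The reactant, `N#Cc1ccc([CH:1]2[CH2:7][C:6](=O)[CH2:5]2)cc1`, has a ring of four carbon atoms, taken in turn as C1, C7, C6 and C5. C6 is the carbonyl carbon: its oxygen lies outside the ring, and its two ring neighbours are C7 and C5. Both of these are methylene carbons, each bearing two hydrogens, and each is also bonded to C1. C1 stands across the ring from C6. It bears one hydrogen and the benzene ring, which has a cyano group para to C1. Beyond the ring bonds, then, C6 carries the oxygen, C1 carries the aryl group and a hydrogen, and C5 and C7 carry hydrogens alone.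

All four ring bonds change. C7-C1 breaks and C5-C6 breaks; these two bonds lie on opposite edges of the ring. Each of the other two edges, C7-C6 and C1-C5, rises to a double bond. The carbon-oxygen bond is drawn double on both sides, the cyano group is drawn the same on both sides, and no hydrogen moves between atoms. Two molecules are new: the ketene `[CH2:7]=[C:6]=O`, in which C6 bears the oxygen and a double bond to the methylene end C7, and the alkene `[CH2:5]=[CH:1]c1ccc(C#N)cc1`, in which C1 bears the aryl group, a hydrogen and a double bond to the methylene end C5.

The geometries come from B3LYP-D3(BJ)/def2-SVP; the barriers, electronic energies in the gas phase, count from the reactant at its lowest located minimum. +9.3 kcal/mol: by so much this step's barrier moves from B3LYP-D3(BJ)/def2-SVP, 40.7 kcal/mol, to ωB97M-V/def2-TZVP, 50.0 kcal/mol. In its class, 41 steps computed alike, the same change comes to +5.6 kcal/mol in the median and to between +4.2 kcal/mol and +8.9 kcal/mol in eight of ten: this step lies over the upper end of that span. The barrier at B3LYP-D3(BJ)/def2-SVP with the class's median added came within 3.3 kcal/mol of the barrier at ωB97M-V/def2-TZVP in eight of ten or more of these steps: allow for as much on a next step of the class. This step's own sum, 46.3 kcal/mol, misses its barrier at ωB97M-V/def2-TZVP by 3.7 kcal/mol: more than the allowance.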